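Look at the drawn reactants, `CCOC(=O)/[CH:8]=[CH:6]/[O:2][CH2:4][C:1]#[CH:3]` and `CC(C)(C)O/[CH:8]=[CH:6]/[O:2][CH2:4][C:1]#[CH:3]`. Both have the same backbone: C8 is double-bonded to C6, C6 carries O2, O2 is tied to the methylene carbon C4, C4 holds C1, and C1 is triple-bonded to the end carbon C3. The one thing that varies is the group on C8, an ethoxycarbonyl group in one member and a tert-butoxy group in the other. That group sits directly on an atom that gains a bond.

Now the step itself, drawn for the ethoxycarbonyl member as `CCOC(=O)/[CH:8]=[CH:6]/[O:2][CH2:4][C:1]#[CH:3]>>CCOC(=O)[C@H:8]([CH:3]=[C:1]=[CH2:4])[CH:6]=[O:2]` and for the tert-butoxy member as `CC(C)(C)O/[CH:8]=[CH:6]/[O:2][CH2:4][C:1]#[CH:3]>>CC(C)(C)O[C@H:8]([CH:3]=[C:1]=[CH2:4])[CH:6]=[O:2]`. C8-C3 forms and O2-C4 breaks. C6-O2 rises to a double bond, C8-C6 drops to a single bond, C4-C1 rises to a double bond, and C1-C3 drops from a triple to a double bond. The reacting atoms form a ring of six at the transition state.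

The forecaster pictured the new bond as a push of density from C8 onto C3. It mistakenly assumed that an alkoxy group on C8 would pile extra density onto that carbon (such a group pushes π density onto the far carbon, C6), and so expected the group to lower the hill. The forecaster expected the ester to pull density away and leave C8 a poorer nucleophile. It also expected the ester's conjugation in the starting alkene to be partly lost on the way up. The forecaster judged that any sharing of negative charge by the ester would count for less. The forecaster concluded that the tert-butoxy member would have the lower barrier and guessed a size for the gap.

The level is ωB97M-V/def2-TZVP//B3LYP-D3(BJ)/def2-SVP in the gas phase and the energies are given in electronic energy, unless something else is named; a barrier is counted from the reactant at its lowest located minimum. The blind forecast that the tert-butoxy member would have the lower barrier holds: the barrier in electronic energy above the reactant at its lowest located minimum at ωB97M-V/def2-TZVP//B3LYP-D3(BJ)/def2-SVP in the gas phase for the ethoxycarbonyl member, 34.7 kcal/mol, is higher than that for the tert-butoxy member, 28.6 kcal/mol. As for the size of the gap, the blind forecast of 3.0 kcal/mol for the gap by which the tert-butoxy member would lie below the other, both barriers taken in electronic energy above the reactant at its lowest located minimum at ωB97M-V/def2-TZVP//B3LYP-D3(BJ)/def2-SVP in the gas phase, came out 3.1 kcal/mol too small. For the swap of the group on C8, the barrier in electronic energy above the reactant at its lowest located minimum at ωB97M-V/def2-TZVP//B3LYP-D3(BJ)/def2-SVP in the gas phase of the tert-butoxy member lies 6.1 kcal/mol below that of the ethoxycarbonyl member.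

Now the two transition states. The bond to ask about at once is C8-C3, formed on the carbon that holds the varied group. C8-C3 at the transition state of the tert-butoxy member, 2.29 Å, is longer than that bond at the transition state of the ethoxycarbonyl member, 2.21 Å. The breaking bond O2-C4 is the other one to check, along with how far each bond has moved. The bond orders are of Wiberg's kind, in the IAO basis, at B3LYP-D3(BJ)/def2-SVP. The two members are about the same in the O2-C4 distance, the share of its change in bond order that C8-C3 has made and the share of its change in bond order that O2-C4 has made, all at the transition state. Inside one member, the two drawn bonds can also be set against each other: O2-C4 is further along than C8-C3 at the transition state of the tert-butoxy member. As for where the saddle point sits on the path, the transition state is early in both members.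

At the end of the step, the reaction energy in electronic energy between the separate, relaxed molecules of the two sides at ωB97M-V/def2-TZVP//B3LYP-D3(BJ)/def2-SVP in the gas phase for the tert-butoxy member, -23.2 kcal/mol, is lower than that for the ethoxycarbonyl member, -15.7 kcal/mol. Worth keeping beside the main numbers: the barrier in electronic energy above the reactant at its lowest located minimum at B3LYP-D3(BJ)/def2-SVP in the gas phase for the ethoxycarbonyl member, 30.2 kcal/mol, is higher than that for the tert-butoxy member, 23.1 kcal/mol.

And the C8-C3 distance at the transition state beside the barrier in this pair?

In this pair the lower barrier in electronic energy above the reactant at its lowest located minimum at ωB97M-V/def2-TZVP//B3LYP-D3(BJ)/def2-SVP in the gas phase goes with the longer C8-C3 distance at the transition state.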